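`C[C:9](=O)/[C:6](N)=[C:3](/N)[OH:1]`

The bonds to be made and broken, C9-O1, C6-C9 and C3-O1, belong to the reaction `C[C:9](=O)/[C:6](N)=[C:3](/N)[OH:1]>>C[C:9](=O)[OH:1].N[C:3]#[C:6]N`. The steps of one class all share one pattern of changing bonds between the same elements; in this step a carbon-oxygen bond forms, a carbon-carbon bond breaks, a carbon-oxygen bond breaks and a carbon-carbon double bond becomes a triple bond; the members are steps that start from one molecule, taken from a public data set and computed anew. Of a structure only the changing bonds, and which of them have an atom in common, decide on membership; 10 non-hydrogen atoms is the largest member's size. The reactant is one open-chain molecule of eight non-hydrogen atoms, built on a carbon-carbon double bond between C3 and C6. C3 bears an amino group and the hydroxyl group whose oxygen is O1. C6 bears the second amino group and an acetyl group, attached through its carbonyl carbon C9; C9 also carries a methyl group and a doubly bonded oxygen. As drawn, the double bond places O1 and C9 on the same side. These two atoms are linked through C3 and C6, in a chain of four atoms. The new bond C9-O1 joins the two ends of that chain. C6-C9 breaks, which detaches the acetyl group from C6, and C3-O1 breaks, which detaches O1 from C3. C3-C6 rises to a triple bond. At the saddle point the four reacting atoms form a ring of four atoms. One molecule gives two: acetic acid, whose C9 now bears O1 as its hydroxyl group, and diaminoethyne, whose C3 and C6 each bear one amino group at either end of the triple bond. One level throughout, B3LYP-D3(BJ)/def2-SVP, geometries and harmonic frequencies included; 298.15 K, an ideal gas at 1 atm; in this class one molecule passes through the saddle point; each barrier is taken from the minimum at the reactant end of the path. To reach a free energy of activation the electronic barrier is corrected for zero-point energy, for thermal enthalpy and, through minus the temperature times its change, for entropy. This step has an electronic barrier of 71.8 kcal/mol; in free energy it stands at 69.8 kcal/mol: a correction of -2.0 kcal/mol. 78 of this class's steps give a median correction of -3.0 kcal/mol; their middle four fifths span -4.5 kcal/mol to -2.0 kcal/mol; the step told here lies at the upper end of that range. An estimate for a further step of the class: its electronic barrier with 3.0 kcal/mol taken off, give or take 1.5 kcal/mol; at least four counted steps in five bear that out. Applied here the rule yields 68.8 kcal/mol, the calculation 69.8 kcal/mol; that leaves 1.0 kcal/mol, which is inside the margin.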